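Notes to self on this cycloaddition. The diene is `Br[C:1]([CH:3]=[CH2:7])=[CH2:4]`: bromine sits on C1, an inner carbon, and the two methylene ends are C4 and C7. The partner is `NC(=O)[CH:6]=[CH2:5]`: the primary amide group hangs on C6, and C5 is its methylene end. Two new bonds are drawn, C7-C5 forms and C4-C6 forms, so a six-membered carbocycle closes, giving `NC(=O)[C@H:6]1[CH2:4][C:1](Br)=[CH:3][CH2:7][CH2:5]1`. In the drawing C3-C1 rises to a double bond, while C1-C4, C3-C7 and C5-C6 drop to single bonds, and bromine stays on C1. At the saddle point the reacting atoms form a ring of six atoms; its shape is exo, with the amide carbonyl s-cis to the C5-C6 double bond.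

What one would expect from the structures alone: the forecaster reasoned that the amide is only a moderate helper for the alkene. It reasoned that bromine pushes and pulls on the diene at once, so the electron demand should be weak. The forecaster thought that the exo, s-cis approach would cost a bit extra, so it expected a barrier somewhat above that of the best approach. For the energy of reaction, the forecaster argued that two pi bonds would be traded for two sigma bonds in a relaxed ring, which should release a lot of energy. It thought that the conjugation given up in both partners would be partly offset by the alkene that remains.

Convention for these notes: what follows is electronic energy at ωB97M-V/def2-TZVP on geometries from B3LYP-D3(BJ)/def2-SVP in the gas phase wherever nothing else is named, with each barrier counted from the separated molecules. For this saddle point the calculation finds a barrier in electronic energy above the separated molecules at ωB97M-V/def2-TZVP//B3LYP-D3(BJ)/def2-SVP in the gas phase that comes to 16.4 kcal/mol. On the height of the climb: the blind forecast of 21.5 kcal/mol for the barrier in electronic energy above the separated molecules at ωB97M-V/def2-TZVP//B3LYP-D3(BJ)/def2-SVP in the gas phase came out 5.1 kcal/mol too high. The product side comes with a -48.4 kcal/mol reaction energy in electronic energy between the separate, relaxed molecules of the two sides at ωB97M-V/def2-TZVP//B3LYP-D3(BJ)/def2-SVP in the gas phase. The blind forecast of -40.0 kcal/mol for the reaction energy in electronic energy between the separate, relaxed molecules of the two sides at ωB97M-V/def2-TZVP//B3LYP-D3(BJ)/def2-SVP in the gas phase came out 8.4 kcal/mol too high.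

Now the same geometries at other levels: on the geometries optimised at B3LYP-D3(BJ)/def2-SVP, the saddle point's and those of the minima on both sides, the barrier in electronic energy above the separated molecules in the gas phase comes to 10.0 kcal/mol at B3LYP-D3(BJ)/def2-SVP, 17.9 kcal/mol at B3LYP/6-31G(d), 11.8 kcal/mol at M06-2X/6-31G(d), 10.4 kcal/mol at PBE0-D3(BJ)/def2-TZVP and 16.4 kcal/mol at ωB97M-V/def2-TZVP. Shifts against the geometry's own level come next. Set against B3LYP-D3(BJ)/def2-SVP, B3LYP/6-31G(d)//B3LYP-D3(BJ)/def2-SVP raises the barrier, counted from the separated molecules, by 7.9 kcal/mol, both in electronic energy in the gas phase. Set against B3LYP-D3(BJ)/def2-SVP, M06-2X/6-31G(d)//B3LYP-D3(BJ)/def2-SVP raises the barrier, counted from the separated molecules, by 1.7 kcal/mol, both in electronic energy in the gas phase. Set against B3LYP-D3(BJ)/def2-SVP, PBE0-D3(BJ)/def2-TZVP//B3LYP-D3(BJ)/def2-SVP moves the barrier, counted from the separated molecules, by 0.4 kcal/mol, which counts as about the same, both in electronic energy in the gas phase.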